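`C1c2c(C(O[C@@H]1c1ccc([O:7][C@@H:4]3[O:6][C@@H:5]([C@@H:9]([OH:3])[C@H:2]([O:1][C@@H]4O[C@@H](C)[C@H](O)[C@H]([C@H]4O)O)[C@H:11]3[OH:10])[CH2:8]O)cc1)=O)c(O)ccc2`

A hydroxyl group on C11, another on C9, a hydroxymethyl group on C5, an aryl ether oxygen O7 on C4 and a glycosidic oxygen O1 on C2 surround the part that moves. The whole molecule is this: `C1c2c(C(O[C@@H]1c1ccc([O:7][C@@H:4]3[O:6][C@@H:5]([C@@H:9]([OH:3])[C@H:2]([O:1][C@@H]4O[C@@H](C)[C@H](O)[C@H]([C@H]4O)O)[C@H:11]3[OH:10])[CH2:8]O)cc1)=O)c(O)ccc2`. The moving part is the sugar ring C11-C4-O6-C5-C9-C2, whose sole ring oxygen O6 lies between C4 and C5. The motion is a tetrahydropyran ring passing out of its chair. Through O7, C4 carries a benzene ring, and opposite O7 that benzene ring carries a lactone fused to a phenol, with the phenol hydroxyl beside the lactone carbonyl. Through O1, C2 carries a further sugar ring, which bears a methyl group and hydroxyl groups on its remaining carbons. Behind both geometries and energies stands the neural network potential OrbMol v2. The drawing fixes the bonds and the configuration at each ring carbon, and it leaves the shape open. Where do the substituents on the moving ring point in the chair? Which form does the ring reach on leaving it? Does its total pucker change along the way? What does the passage cost in energy, and where does it end? The potential aims to copy ωB97M-V with def2-TZVPD. In the chair, O10 on C11 is equatorial, O7 on C4 is equatorial, C8 on C5 is equatorial, O3 on C9 is equatorial and O1 on C2 is equatorial. A chair stands at the start and a twist-boat at the end. The total pucker of the ring moves from 0.59 Å through 0.58 Å at the top of the barrier to 0.73 Å. The scale is gas-phase electronic energy, from the starting form. The passage carries a barrier of 8.4 kcal/mol. The barrier belongs to a single initial conformer. The step ends 5.0 kcal/mol above its start, and the twist-boat faces a barrier of 3.4 kcal/mol for the way back. The other chair lies beyond this step and was not computed.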